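Notes to self on what "the barrier" means for this cycloaddition. Start from the drawings. The diene is `CO[C:5]([CH:7]=[CH2:2])=[CH2:4]`: a methoxy group sits on the inner carbon C5, and the two methylene ends are C4, right next to C5, and C2, out beyond C7. The alkene partner is `COC(=O)[CH:6]=[CH2:8]`: the ester group sits on C6, and C8 is a plain methylene end. The new bonds are C2-C8 and C4-C6, and the reacting atoms form a ring of six at the saddle point, which is endo and has the ester carbonyl group s-cis to the C6-C8 double bond. C2-C7, C4-C5 and C6-C8 drop to single bonds, and C7-C5 rises to a double bond, so the product `COC(=O)[C@H]1CCC=C(OC)C1` keeps its methoxy group on a ring alkene carbon.

The forecaster reasoned that the methoxy group pushes density into the diene while the ester group pulls density from the alkene. It reasoned that this pairing, with the endo contact, should put the barrier under that of a bare diene with ethylene. For the reaction energy the forecaster argued that two pi bonds traded for two sigma bonds should make the step strongly downhill, and it thought that the lost conjugation of alkene with ester would give a bit back.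

Convention for everything below: unless something else is named, an energy here is an electronic energy at ωB97M-V/def2-TZVP on geometries from B3LYP-D3(BJ)/def2-SVP in the gas phase, and a barrier is counted from the separated molecules. The saddle point then sits at a barrier in electronic energy above the separated molecules at ωB97M-V/def2-TZVP//B3LYP-D3(BJ)/def2-SVP in the gas phase that comes to 19.5 kcal/mol. On the height of that climb, the blind forecast of 17.0 kcal/mol for the barrier in electronic energy above the separated molecules at ωB97M-V/def2-TZVP//B3LYP-D3(BJ)/def2-SVP in the gas phase lies 2.5 kcal/mol under the calculated value. The blind forecast of -39.0 kcal/mol for the reaction energy in electronic energy between the separate, relaxed molecules of the two sides at ωB97M-V/def2-TZVP//B3LYP-D3(BJ)/def2-SVP in the gas phase lies 7.6 kcal/mol over the calculated value.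

Now the same saddle point in other kinds of energy. With the vibrational ground level added, going from electronic energy to electronic energy with zero-point energy at B3LYP-D3(BJ)/def2-SVP in the gas phase raises the barrier, counted from the separated molecules, by 1.7 kcal/mol. Next, going from electronic energy to enthalpy at B3LYP-D3(BJ)/def2-SVP in the gas phase moves the barrier, counted from the separated molecules, by 0.8 kcal/mol, which counts as about the same. The free energy of activation is the free-energy difference between the saddle point and the starting molecules, thermal and entropic terms included, at a chosen temperature and standard state. For the plain harmonic treatment, going from electronic energy to free energy (harmonic, 1 atm) at B3LYP-D3(BJ)/def2-SVP in the gas phase raises the barrier, counted from the separated molecules, by 15.0 kcal/mol. Treating the low modes after Grimme, the calculation has a barrier in free energy (low modes after Grimme, 1 atm) above the separated molecules at ωB97M-V/def2-TZVP//B3LYP-D3(BJ)/def2-SVP in the gas phase that comes to 35.1 kcal/mol. Changing the standard state of the harmonic number leaves a barrier in free energy (harmonic, 1 M) above the separated molecules at ωB97M-V/def2-TZVP//B3LYP-D3(BJ)/def2-SVP in the gas phase that comes to 32.6 kcal/mol.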